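`COC(=O)[C:4]1=[C:1](C(F)(F)F)[N:6](C)[C:9](=[O:5])[C:7]1=O>>COC(=O)[C:4](/[C:1](C(F)(F)F)=[N:6]/C)=[C:7]=O.[C-:9]#[O+:5]`

`COC(=O)[C:4]1=[C:1](c2ccco2)[N:6](C)[C:9](=[O:5])[C:7]1=[O:3]>>COC(=O)[C:4](/[C:1](c1ccco1)=[N:6]/C)=[C:7]=[O:3].[C-:9]#[O+:5]`

The two reactions drawn here belong to one class: read from left to right, each is a loss of carbon monoxide from a pyrrole-2,3-dione to an imidoylketene.

Common to the trifluoromethyl member and the 2-furyl member is a five-membered ring of one nitrogen and four carbons. Its atoms run C4, C1, N6, C9, C7 and back to C4. C4 and C1 share the ring double bond, while C9 and C7 are neighbouring carbonyl carbons, C9 carrying O5. N6 bears a methyl group, and C4 bears a methyl ester group.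

In both reactions the same two bonds break, N6-C9 and C9-C7, and no new bond forms between separate atoms. C9 and O5 leave the ring as one unit, and C9-O5 becomes the triple bond of carbon monoxide. In the open chain that remains, N6-C1 rises to a double bond, C4-C1 drops to a single bond and C7-C4 rises to a double bond, so C7 ends as the ketene carbon. N6 becomes an imine nitrogen and keeps its methyl group.

The one group that differs stands on C1: a trifluoromethyl group in the trifluoromethyl member, and in the 2-furyl member a furan ring bonded through one of its carbons. C1 loses no neighbour and gains none in either reaction; it stands next to N6, which loses C9, and it carries both N6-C1 and C4-C1. Each member gives carbon monoxide and an open-chain imidoylketene with its own group on the imine carbon.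

Either member's barrier starts from the reactant at its lowest located minimum; electronic energy and the level B3LYP-D3(BJ)/def2-SVP apply to every barrier here; both media use one set of geometries, optimised in the gas phase; two barriers that lie 1.0 kcal/mol or less apart count as too close to call. In the gas phase the calculation gives 43.3 kcal/mol for the trifluoromethyl member and 48.8 kcal/mol for the 2-furyl member; between the two lies a gap of 5.5 kcal/mol, the trifluoromethyl member being the lower. In a conductor-like polarizable continuum model of acetonitrile one finds a barrier of 47.0 kcal/mol for the trifluoromethyl member and of 52.8 kcal/mol for the 2-furyl member; the gap is 5.8 kcal/mol, and the lower barrier is the trifluoromethyl member's. With the change of medium the trifluoromethyl member's barrier moves by +3.7 kcal/mol and the 2-furyl member's by +4.0 kcal/mol; the gap between the two, counted as the 2-furyl member's barrier less the trifluoromethyl member's, changes from +5.5 kcal/mol to +5.8 kcal/mol, by 0.3 kcal/mol. Taking the counted pairs of the class together, 202 pairs of 139 reactions, the median size of a barrier's move is 5.0 kcal/mol, that of a gap's move 0.7 kcal/mol; 1.6 kcal/mol or less is the move of eight gaps in ten; where the gap is called in the gas phase, in 139 pairs, the order holds in the conductor-like model of acetonitrile in 125, turns in none and is too close to call in 14; the count takes in this pair too. As for a further pair of this class, the gap in the gas phase carries over to the conductor-like model of acetonitrile as it is, within 1.6 kcal/mol in eight cases of ten; the barriers themselves move at least twice as far: 5.0 kcal/mol in the median against 0.7 kcal/mol; how true the continuum model is lies outside these numbers. Worked on this pair: a move of 0.3 kcal/mol, within the allowance of 1.6 kcal/mol; the trifluoromethyl member has the lower barrier in the gas phase and in the conductor-like model of acetonitrile alike: the order holds.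

How often such an estimate holds was counted on some computed cases of the class; for further cases it may hold less often.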